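For the step `CCC[CH2:8][CH2:4][S@:6](C)=[O:7]>>CCC[CH:8]=[CH2:4].C[S:6][OH:7]`, how far along its path does the saddle point lie, and where does that place the step among its like?

H8-O7 forms, H8-C8 breaks and C4-S6 breaks, while C8-C4 rises to a double bond and S6-O7 drops to a single bond. That makes one bond formed and two broken, with two further bonds changing their order. As drawn, from left to right, this step is a sulfoxide syn elimination.

The reactant `CCCCC[S@](C)=O` is an open chain, and no ring stands anywhere in the drawn species. One molecule goes in and two come out, and no formal charge is drawn on any of the three. The labelled form `CCC[CH2:8][CH2:4][S@:6](C)=[O:7]` locates the reacting atoms. The sulfur S6 carries three groups as drawn: a methyl group, the oxygen O7 and the methylene carbon C4. S6 is drawn with a defined configuration in the reactant and with none in the product. C4 is bonded to S6 and to C8, and its remaining two positions hold hydrogen. C8 is also a methylene carbon: one of its two hydrogens is H8, and its other carbon neighbour is the end of an unbranched propyl chain.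

The atoms C8, C4, S6 and O7 form a chain of four heavy atoms with H8 on its C8 end, so H8 goes from one end of that chain to the other. The sulfur on C4 is the one heteroatom on the two carbons, and C8 bears carbon and hydrogen alone.

The two products divide the chain between C4 and S6. C4 and C8 become the two alkene carbons of the terminal alkene `[CH2:4]=[CH:8]CCC`: C4 is its methylene end, and C8 is the alkene carbon that bears the propyl chain and one hydrogen. S6 keeps its methyl group and stays bonded to O7, and O7 now bears the former H8. This second product, `CSO`, is methanesulfenic acid, with its sulfur bonded to a methyl group and to a hydroxyl oxygen.

How far a bond has come means the share that it has made of its change in Wiberg bond order between the path's two ends; energies are electronic, at B3LYP-D3(BJ)/def2-SVP, in the gas phase, counted from the minimum at the reactant end of the path. The step has a barrier of 23.7 kcal/mol and a reaction energy of +1.1 kcal/mol. At the saddle point H8-O7 measures 1.29 Å (bond order 0.41), H8-C8 measures 1.33 Å (bond order 0.47) and C4-S6 measures 2.43 Å (bond order 0.41). The 65 steps of its class, computed alike, have a median of 50% for how far the three forming and breaking bonds have come at the saddle point, and eight of ten lie between 49% and 52%; here it is 51% on the mean: this step lies at the upper edge of that span, within a point of its end. These steps split at their median reaction energy, +1.2 kcal/mol: the half with the lower reaction energies has its saddle points at a median of 50%, the other half at 51%: within a point of each other: in this class the two halves do not part; this step is of the half with the lower reaction energies. Three classes computed alike, in the order of their median reaction energies, each with that median and with the median of how far the bonds have come at its saddle points: 66 steps of the kind a 1,3-dipolar cycloaddition of a carbonyl oxide to an alkene: -52.5 kcal/mol, 21%; 180 steps of the kind a 4 pi electrocyclic ring closure of a pentadienyl cation: -21.1 kcal/mol, 29%; this step's own class, 65 steps: +1.2 kcal/mol, 50%. On a next step of this step's class allow for 2 points to either side of the class's median: eight of ten or more of its steps lie within that. A basis as small as def2-SVP describes oxidised sulfur poorly. On the same geometries the more reliable ωB97M-V/def2-TZVP gives this step a barrier of 35.9 kcal/mol and a reaction energy of +11.2 kcal/mol. At ωB97M-V/def2-TZVP the median reaction energy for this step's class would be about +10 kcal/mol in place of +1.2 kcal/mol.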